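`FC(F)(F)[C:6]#[CH:2].C[B:5](C)[Cl:9]`

Look with me at what sits on the reacting atoms. In the alkyne, C6 carries the trifluoromethyl group and C2 carries a hydrogen, and the two carbons share a triple bond. In the borane, B5 carries two methyl groups and the chlorine Cl9. Read the step as drawn: `FC(F)(F)[C:6]#[CH:2].C[B:5](C)[Cl:9]>>C[B:5](C)/[C:6](C(F)(F)F)=[CH:2]\[Cl:9]`.

As drawn, from left to right, this step is a haloboration of an alkyne, boron and the halogen adding to one side over four centres.

Which bonds change? Compare the two sides and you can name them. C6-B5 is a new bond, C2-Cl9 is a new bond, and B5-Cl9 breaks. Boron ends on C6, the carbon with the trifluoromethyl group, and Cl9 ends on C2.

What would you guess from the structures alone? The forecaster reasoned that the Lewis acidity of boron would reach toward the triple bond. It reasoned that the contact between C6 and B5 would develop ahead of the rupture of B5-Cl9. The forecaster pictured a path in two stages, with boron binding C6 and chlorine then sliding from boron to C2. It expected the trifluoromethyl group to make the alkyne a poor nucleophile toward boron. It expected the two methyl groups to damp the acidity of boron. The forecaster concluded that the barrier should be raised by both. The forecaster expected a central transition state, midway between the complex and the product.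

Now follow the path. Throughout, energies are given in electronic energy at B3LYP-D3(BJ)/def2-SVP in the gas phase, unless something else is named, and a barrier is counted from the complex of the two partners. For the bonds, the charges are IAO charges and the bond orders are of Wiberg's kind, in the IAO basis.

Keep your eye on C6, B5 and Cl9. 25% into the stretch of the path in which the bonds change, the electronic energy at B3LYP-D3(BJ)/def2-SVP in the gas phase stands at 20.3 kcal/mol above the complex of the two partners; C6-B5 is 1.97 Å long (bond order 0.33), C2-Cl9 is 2.58 Å long (0.09), B5-Cl9 is 1.91 Å long (0.86).

Where does the transition state lie? The transition state lies at 33% of the stretch of the path in which the bonds change. The blind forecast that the transition state would be central does not hold: judged by how far the bond changes have come at the transition state, 37% on average (under 40% early, over 60% late), the transition state is early; the per cent of the stretch says where it lies on the way, which is another measure.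

Which of the two new bonds is further along there? C6-B5 is further along than C2-Cl9 at the transition state.

How high is the barrier? The calculation gives a 23.3 kcal/mol barrier in electronic energy above the complex of the two partners at ωB97M-V/def2-TZVP//B3LYP-D3(BJ)/def2-SVP in the gas phase. Beside it stands a 21.8 kcal/mol barrier in electronic energy above the complex of the two partners at B3LYP-D3(BJ)/def2-SVP in the gas phase. The blind forecast of 27.0 kcal/mol for the barrier in electronic energy above the complex of the two partners at B3LYP-D3(BJ)/def2-SVP in the gas phase was 5.2 kcal/mol too high.

Do C2-Cl9 and B5-Cl9 change together or one after the other? Along the path C2-Cl9 and B5-Cl9 change together. On the sequence at boron, the blind forecast that C6-B5 would change before B5-Cl9 along the path has the numbers leaning for it: the bond orders put C6-B5 ahead, though the lead is not wide enough on every measure for a firm call. The forecast that the path would run in two stages does not hold: the path has a single stage.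

Now look again at C2, B5 and Cl9. 75% into the stretch of the path in which the bonds change, the electronic energy at B3LYP-D3(BJ)/def2-SVP in the gas phase stands at 4.5 kcal/mol below the complex of the two partners; C6-B5 is 1.59 Å long (bond order 0.89), C2-Cl9 is 1.81 Å long (0.97), B5-Cl9 is 2.46 Å long (0.22). The point at 75% of that stretch is not the path's end: its energy stands 12.3 kcal/mol above the minimum at the product end of the path. The step has a reaction energy of -16.8 kcal/mol in electronic energy between the minima at the two ends of the path at B3LYP-D3(BJ)/def2-SVP in the gas phase.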